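On the board we have `O=[C:5]1[CH:1]=[CH:2][C@@H:9]1F>>O=[C:5]=[CH:1]/[CH:2]=[CH:9]\F`, and the one bond that has to break is C5-C9. As for bonds to be made, every pair of atoms joined on the right is already joined on the left, so the drawing asks for a new link between no two atoms.

As drawn, from left to right, this step is an electrocyclic ring opening of a cyclobutenone to a vinylketene.

Let us read the left side slowly. The reactant is a four-membered ring. C5 carries the oxygen through a double bond, C9 carries the fluorine and a hydrogen, and C1 and C2 each carry one hydrogen and are joined by the double bond of the ring. C5 and C9 are neighbours in that ring, and C5-C9 is the single bond between them.

Now the right side. The chain runs from the oxygen through C5, C1 and C2 to C9, and the fluorine stays on C9. C5-C1 rises to a double bond, so C5 ends up with two double bonds, one to the oxygen and one to C1. C1-C2 drops to a single bond. C2-C9 rises to a double bond.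

That is all the drawing tells us, so we turn to the path and fix our terms: here the level is B3LYP-D3(BJ)/def2-SVP in the gas phase, energies are told in electronic energy and a barrier is measured from the minimum at the reactant end of the path, save where something else is named; by bond order is meant the Wiberg bond order in the IAO basis.

We put our finger on C5 and C9, the two atoms that have to part: 3% of the way along the stretch of the path in which the bonds change, the electronic energy at B3LYP-D3(BJ)/def2-SVP in the gas phase lies 9.2 kcal/mol above the minimum at the reactant end of the path; C5-C9 measures 1.69 Å (bond order 0.83).

Where on the way does C5-C9 reach the middle of its change? C5-C9 has made half of its change by 52% of the stretch of the path in which the bonds change.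

Where does the transition state lie? The transition state lies at 58% of that stretch.

How high is the barrier at that point? The calculation gives a 33.9 kcal/mol barrier above the minimum at the reactant end of the path, in electronic energy at B3LYP-D3(BJ)/def2-SVP in the gas phase, and right beside it stands a 37.6 kcal/mol barrier above the minimum at the reactant end of the path, in electronic energy at ωB97M-V/def2-TZVP//B3LYP-D3(BJ)/def2-SVP in the gas phase.

How far has the bond change come there? Judged by how far the bond change has come at the transition state, 58% (under 40% early, over 60% late), the transition state is central; the per cent of the stretch says where it lies on the way, which is another measure.

Along the path the bonds change in one stage.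

We go back to C5 and C9 at that saddle point: 58% of the way along the stretch of the path in which the bonds change, the electronic energy at B3LYP-D3(BJ)/def2-SVP in the gas phase lies 33.9 kcal/mol above the minimum at the reactant end of the path; C5-C9 measures 2.11 Å (bond order 0.41).

The path goes on beyond the point at 58% of that stretch: the energy there is still 43.3 kcal/mol above the minimum at the product end of the path.

The step comes out with a reaction energy of -9.4 kcal/mol between the minima at the two ends of the path, in electronic energy at B3LYP-D3(BJ)/def2-SVP in the gas phase.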